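Take the groups that sit on the reacting atoms, and read them off this reaction as drawn: `Fc1ccc([NH2+:7][BH3-:6])cc1.C[C:9](C(F)(F)F)=[O:2]>>Fc1ccc([NH:7][BH2:6])cc1.C[C@@H:9](C(F)(F)F)[OH:2]`. As drawn, from left to right, this step is a transfer of two hydrogens from an amine borane to a carbonyl group.

What sits on N7 in the amine borane `[BH3-:6][NH2+:7]c1ccc(F)cc1`? You find a six-membered benzene ring, two hydrogens, one of them H7, and the boron atom B6. N7 carries a formal plus charge. And on B6? There are three hydrogens, one of them H6, and B6 carries a formal minus charge. The ring also bears a fluorine, para to the ring carbon that holds N7, which puts that fluorine some distance from the reacting atoms.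

Now the partner, `C[C:9](=[O:2])C(F)(F)F`, a ketone. Its carbonyl carbon C9 is doubly bonded to O2, and the two groups on C9 are a methyl group and a trifluoromethyl group. O2 bears nothing beyond C9.

Which bonds change? Start with H6: B6-H6 breaks and H6-C9 forms, taking that hydrogen from boron to carbon. What about H7? H7-N7 breaks and H7-O2 forms, taking that hydrogen from nitrogen to oxygen. Two bonds form and two break, and C9-O2 drops to a single bond.

What is new on the right-hand side? C9 now bears the former H6 and is drawn as a stereocentre, O2 is the oxygen of an alcohol with the former H7 on it, and the other product, `[BH2:6][NH:7]c1ccc(F)cc1`, has N7 with one hydrogen, B6 with two, and neither formal charge.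

The geometries come from B3LYP-D3(BJ)/def2-SVP; the barriers, electronic energies in the gas phase, count from the complex of the two partners. At M06-2X/def2-TZVP the saddle point lies 1.2 kcal/mol below the separated molecules and above the complex to which they first bind, 10.6 kcal/mol below them: the barriers here count from that complex. +1.3 kcal/mol: by so much this step's barrier moves from M06-2X/def2-TZVP, 9.4 kcal/mol, to ωB97M-V/def2-TZVP, 10.7 kcal/mol. In its class, 155 steps computed alike, the same change comes to +2.3 kcal/mol in the median and to between +1.7 kcal/mol and +2.9 kcal/mol in eight of ten: this step lies under the lower end of that span. Add the class's median to a barrier at M06-2X/def2-TZVP: in eight of ten or more of these steps the sum lay within 0.6 kcal/mol of the barrier at ωB97M-V/def2-TZVP; on a next step of the class allow for as much. For this step the sum did not come within the allowance: 11.7 kcal/mol, 1.0 kcal/mol from its barrier at ωB97M-V/def2-TZVP; without the median added the miss is 1.3 kcal/mol; this step is itself among the 155 steps counted.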